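`COC(=O)C[C:8]#[N+:9][S-:2].c1ccc([C:4]#[CH:6])nc1>>COC(=O)C[c:8]1[n:9][s:2][cH:6][c:4]1-c1ccccn1`

`COC(=O)C[C:8]#[N+:9][S-:2].FC(F)(F)[C:4]#[CH:6]>>COC(=O)C[c:8]1[n:9][s:2][cH:6][c:4]1C(F)(F)F`

The two reactions shown share their class: either one, taken from left to right as drawn, is a 1,3-dipolar cycloaddition of a nitrile sulfide to an alkyne.

Both reactions start from the same nitrile sulfide: a methyl ester, a methylene carbon, then the chain C8, N9, S2, with a triple bond between C8 and N9, a formal plus charge on N9 and a formal minus charge on S2. Beside it on the left-hand side stands a terminal alkyne, with its triple bond between C4 and C6 and a hydrogen on C6. The right-hand side of each reaction is one molecule. That molecule carries a five-membered ring with one sulfur and one nitrogen in it, and both formal charges are gone. The ring runs S2, N9, C8, C4, C6 and back to S2. Two bonds form, in both members alike: C8-C4 and S2-C6. Neither member breaks a bond outright. The triple bonds C8-N9 and C4-C6 are gone as such, and each of these atom pairs stands in the ring as a ring bond. The changed group sits on C4. In the 2-pyridyl member it is a pyridine ring, joined to C4 through the ring carbon next to the pyridine nitrogen; in the trifluoromethyl member it is a carbon with three fluorines. On the left-hand side C4 is the alkyne carbon that has no hydrogen. On the right-hand side C4 is the ring carbon bonded to C8 and C6. On both sides, then, the group stands directly on an atom whose bonds change.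

Reactants and products keep the structures optimised at B3LYP-D3(BJ)/def2-SVP, where their harmonic frequencies are computed as well; right-hand side less left-hand side, taken between the separate, relaxed molecules of the two sides: that is either member's reaction energy; the level B3LYP-D3(BJ)/def2-SVP and the gas phase are common to the four reaction energies; which member has the lower, that is the more negative, reaction energy is said only for differences above 1.0 kcal/mol; free energy is meant at 298.15 K, with each molecule as an ideal gas at 1 atm; where two molecules become one, the free motion of two is traded for vibration in one, and the entropy so lost puts the reaction energy in free energy above the electronic one.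

In electronic energy the reaction energy of the 2-pyridyl member is -88.4 kcal/mol and that of the trifluoromethyl member -90.5 kcal/mol: a difference of 2.1 kcal/mol, and the trifluoromethyl member lies lower.

Taken in free energy, the reaction energy is -69.4 kcal/mol in the 2-pyridyl member's case and -72.0 kcal/mol in the trifluoromethyl member's; the trifluoromethyl member's reaction energy is the lower of the two, by 2.6 kcal/mol.

On paper, the trifluoromethyl member's reaction forwards and the 2-pyridyl member's backwards add up to an exchange, whose energy is the trifluoromethyl member's reaction energy less the 2-pyridyl member's.

From electronic energy to free energy, +19.0 kcal/mol is the shift of the 2-pyridyl member's reaction energy and +18.5 kcal/mol that of the trifluoromethyl member's; the difference was -2.1 kcal/mol and becomes -2.6 kcal/mol: a change of 0.5 kcal/mol.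

Within the class (363 counted pairs from 281 reactions), signs aside, the median is 16.9 kcal/mol for a reaction energy's shift and 0.3 kcal/mol for a difference's change, and 0.8 kcal/mol bounds the change in eight pairs out of ten; 186 pairs can be ranked in electronic energy, and in free energy the ranking is unchanged in 170, reversed in none and lost, as too close, in 16; this pair is part of that count.

Given a further pair from this class, the difference in free energy can be put equal to the one in electronic energy, a rule that is off by 0.8 kcal/mol or less eight times out of ten; in 170 of the 186 ranked pairs the lower member stays the same; the 0.3 kcal/mol of a difference compares with 16.9 kcal/mol for a reaction energy on its own: at least double; the 0.8 kcal/mol reflects how the differences scatter, not how accurate the harmonic treatment is.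

Held against that rule, this pair's difference changes by 0.5 kcal/mol, within the rule's 0.8 kcal/mol; in electronic energy as in free energy, the lower reaction energy belongs to the trifluoromethyl member.

How often such an estimate holds was counted on some computed cases of the class; for further cases it may hold less often.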